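The forecaster could see the two drawn molecules, the list of bonds that change, and the setting in which the numbers were wanted. It could see no energy, no distance and no bond order. The whole transformation is `Br[c:4]1o[cH:1][cH:6][cH:8]1.O=C/[CH:9]=[CH:7]/Cl>>O=C[C@@H:9]1[C@:4]2(Br)O[C@@H:1]([CH:6]=[CH:8]2)[C@H:7]1Cl`, and partner A is `Br[c:4]1[cH:8][cH:6][cH:1]o1`, which bears C1, C4, C6 and C8, and partner B is `O=C/[CH:9]=[CH:7]/Cl`, which bears C7 and C9. In partner A the five-membered ring holds one oxygen; the bromine sits on C4, while C1, C6 and C8 each carry a hydrogen. In partner B the aldehyde group is attached to C9 and the chlorine to C7. Two bonds form, C4-C9 and C1-C7. C8-C6 rises to a double bond. In the same step C4-C8 drops to a single bond, C6-C1 drops to a single bond, and C9-C7 drops to a single bond. The reacting atoms form a ring of six at the saddle point, in the exo arrangement, with the aldehyde carbonyl group s-cis to the C9-C7 double bond.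

From these structures the forecaster reasoned that the aldehyde group would pull electron density through the double bond of the enal. It thought that the chlorine-bearing carbon should therefore be the site that takes up electrons best. On the other molecule the forecaster argued that the bromine would leave its carbon somewhat poorer as a nucleophile than the unsubstituted end of the ring. The strongest contact was expected between that unsubstituted end and the chlorine-bearing carbon, and the other new bond was expected to trail clearly. For the barrier the forecaster weighed the help expected from the aldehyde group against the stabilisation that the ring would have to give up. As to the position of the saddle point, the forecaster judged that one bond would be only partly made and the other scarcely started, and it inferred that the transition state should lie early.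

The geometry is the natural place to begin the comparison. At the optimised saddle point the bond at the bromine-bearing carbon appears as C4-C9 at 2.50 Å at the transition state. On this distance, the forecast of 2.55 Å for C4-C9 was 0.05 Å too long, which counts as a hit. The other new bond is found as C1-C7 at 1.91 Å. The forecast of 2.15 Å for C1-C7 was 0.24 Å too long. For reference, the adduct has C4-C9 at 1.58 Å at the product end of the path and C1-C7 at 1.56 Å. The saddle point carries a single imaginary frequency of 478i cm-1, and of the stretching of the two forming bonds in the imaginary mode, C1-C7 makes up 81%.

The energy comes next, and it needs a convention: unless something else is named, an energy here is an electronic energy at ωB97M-V/def2-TZVP on geometries from B3LYP-D3(BJ)/def2-SVP in the gas phase, and a barrier is counted from the separated molecules. What can be said about the dependence on the functional is limited to single points on one set of geometries. At the level of the geometry optimisation itself the calculation gives a barrier in electronic energy above the separated molecules at B3LYP-D3(BJ)/def2-SVP in the gas phase that comes to 16.3 kcal/mol. A decomposition is available at that level only: the 18.5 kcal/mol of electronic energy to distort partner A, the 17.1 kcal/mol of electronic energy to distort partner B and the electronic interaction energy of -19.3 kcal/mol between them add up to the barrier of 16.3 kcal/mol in electronic energy above the separated molecules at B3LYP-D3(BJ)/def2-SVP in the gas phase. With the reference functional one obtains a barrier in electronic energy above the separated molecules at ωB97M-V/def2-TZVP//B3LYP-D3(BJ)/def2-SVP in the gas phase that comes to 21.2 kcal/mol. Here the blind forecast of 18.5 kcal/mol for the barrier in electronic energy above the separated molecules at ωB97M-V/def2-TZVP//B3LYP-D3(BJ)/def2-SVP in the gas phase was 2.7 kcal/mol too low. The adduct is reached with a reaction energy in electronic energy between the separate, relaxed molecules of the two sides at ωB97M-V/def2-TZVP//B3LYP-D3(BJ)/def2-SVP in the gas phase that comes to -14.7 kcal/mol.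

What remains is the place of the saddle point on the path. The bond orders speak to that question, and they need a definition: charges are IAO charges and bond orders are Wiberg bond orders in the IAO basis, at B3LYP-D3(BJ)/def2-SVP. By this count C4-C9 has made 26% of its change in bond order at the transition state, while C1-C7 has made 57% of its change in bond order. In addition, the two forming bonds have made 41% of their change in bond order on average. Regarding the position, the blind forecast that the transition state would be early does not hold: the saddle point is central.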